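The first thought on seeing this drawing goes to its five-membered ring: `N#Cc1ccc(-c2ccc([C:3]3=[CH:1][C:8](=[O:7])[C:5](=[O:9])[O:4]3)cc2)cc1>>N#Cc1ccc(-c2ccc([C:3]([CH:1]=[C:8]=[O:7])=[O:4])cc2)cc1.[C-:5]#[O+:9]`.

As drawn, from left to right, this step is a loss of carbon monoxide from a furan-2,3-dione to an alpha-oxoketene.

What has to be known at the outset is which bonds go. C5 stands between O4 and C8 and carries O9. Both of its ring bonds break, O4-C5 and C5-C8, so C5 leaves with O9 as carbon monoxide. C5-O9 rises to a triple bond, and in the chain that remains, C1-C3 drops to a single bond, while C8-C1 and O4-C3 each rise to a double bond. That leaves a ketene end at C8 and a ketone at C3, on the biphenyl that bears the cyano group.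

How far would each ring bond stretch at the transition state? The forecaster reasoned that C5-C8 was the weaker of the two bonds. It reasoned that the growing ketene character at C8 should favour the cleavage of that bond. O4 was expected to donate a lone pair into the departing carbonyl, so that O4-C5 would stretch less.

And how high should the barrier be? The forecaster judged that a ring fragmentation releasing a small stable molecule and forming a cumulene should be thermally accessible. It thought that conjugation with the aryl group on C3 should help a little.

What should the transition state look like? The forecaster expected an electronic energy change close to neutral and one bond advanced beyond the other. It concluded that the transition state would be central.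

Each of these claims needs a figure, and every figure needs a genuine saddle point behind it. The calculation locates one with a single imaginary frequency of 260i cm-1.

What happens to the carbon-oxygen ring bond? The reactant has an O4-C5 distance of 1.39 Å at the reactant end of the path. The optimised saddle structure shows an O4-C5 distance of 2.08 Å at the transition state. The forecast of 1.75 Å for O4-C5 was 0.33 Å too short.

The carbon-carbon ring bond needs the same check. The reactant has a C5-C8 distance of 1.56 Å at the reactant end of the path. The saddle structure shows a C5-C8 distance of 2.08 Å at the transition state. The forecast of 2.05 Å for C5-C8 was 0.03 Å too short, which counts as a hit.

Next comes the height of the climb, and with it the convention for reading it: unless something else is named, an energy here is an electronic energy at B3LYP-D3(BJ)/def2-SVP in the gas phase, and a barrier is counted from the minimum at the reactant end of the path. Does the answer rest on one functional? One computed value is a 27.5 kcal/mol barrier in electronic energy above the minimum at the reactant end of the path at B3LYP/6-31G(d)//B3LYP-D3(BJ)/def2-SVP in the gas phase. Another is a 27.9 kcal/mol barrier in electronic energy above the minimum at the reactant end of the path at ωB97M-V/def2-TZVP//B3LYP-D3(BJ)/def2-SVP in the gas phase. A third is a 29.8 kcal/mol barrier in electronic energy above the minimum at the reactant end of the path at ωB97X-D/def2-TZVP//B3LYP-D3(BJ)/def2-SVP in the gas phase. Does a continuum medium change the picture? Going from the gas phase to the SMD (solvation model based on density) continuum model of toluene at B3LYP-D3(BJ)/def2-SVP, in electronic energy, raises the barrier, counted from the reactant at its lowest located minimum, by 3.1 kcal/mol. Going from the gas phase to the SMD (solvation model based on density) continuum model of acetonitrile at B3LYP-D3(BJ)/def2-SVP, in electronic energy, raises the barrier, counted from the reactant at its lowest located minimum, by 4.9 kcal/mol. The reference value for this text is a 28.2 kcal/mol barrier in electronic energy above the minimum at the reactant end of the path at B3LYP-D3(BJ)/def2-SVP in the gas phase. The blind forecast of 28.0 kcal/mol for the barrier in electronic energy above the minimum at the reactant end of the path at B3LYP-D3(BJ)/def2-SVP in the gas phase was 0.2 kcal/mol too low, which counts as a hit.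

One question remains: how far have the bonds come at the saddle point? By bond order is meant the Wiberg bond order in the IAO basis, by charge the IAO charge. The two breaking bonds stand at an O4-C5 bond order of 0.25 at the transition state and a C5-C8 bond order of 0.36. Around the ring, the calculation has an O4-C3 bond order of 1.55, a C8-C1 bond order of 1.45 and a C1-C3 bond order of 1.20. Is the path one event or several? The path runs in one stage. What does the motion across the saddle consist of? C5-C8 makes up 65% of the stretching of the two breaking bonds in the imaginary mode. Measured against the two ends of the path, O4-C5 has made 76% of its change in bond order at the transition state, and C5-C8 has made 59% of its change in bond order. On average the two breaking bonds stand at 67% of their change in bond order. The blind forecast that the transition state would be central does not hold: the transition state is late.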